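Start with what hangs on the reacting atoms in `C[CH:9](O)[CH:2](O)/[C:4](O)=[CH:3]\[NH2:8]`. C9 carries a methyl group, a hydroxyl group and one hydrogen, and it is joined to C2. C2 carries a hydroxyl group of its own and is joined to C4. C4 bears a third hydroxyl group and is drawn with a double bond to C3. C3 holds the amino nitrogen N8, and H8 is one of the hydrogens on N8. Every carbon from C9 to C4 has an oxygen on it, and the chain ends in an amino group on an alkene.

The products are `[H]/[N:8]=[CH:3]/[C:4](O)=[CH:2]\O` and ethanol, `C[CH2:9]O`. Reading one side against the other, C2-C9 breaks, and that splits the chain into two molecules. N8-H8 breaks and C9-H8 forms, so the hydrogen leaves the nitrogen and ends up on the carbon that has been cut loose. In the fragment that keeps the nitrogen the double bonds are redrawn: N8-C3 rises to a double bond, C4-C3 drops to a single bond, and C2-C4 rises to a double bond. The atoms H8, N8, C3, C4, C2 and C9 make up the ring of six atoms at the transition state.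

Three questions stay open. Do the cut in the carbon chain and the hydrogen transfer go in one stage or in two? Which of them moves first? How high is the climb, and where on the path does its top lie?

Two conventions are needed for what comes next. Throughout, by bond order is meant the Wiberg bond order in the IAO basis. As for energies, unless something else is named, an energy here is an electronic energy at B3LYP-D3(BJ)/def2-SVP in the gas phase, and a barrier is counted from the minimum at the reactant end of the path.

The place to look near the reactant end is the carbon-carbon bond to be cut, set beside the two bonds to H8. The calculation finds that at 25% of the stretch of the path in which the bonds change the electronic energy at B3LYP-D3(BJ)/def2-SVP in the gas phase is 54.5 kcal/mol above the minimum at the reactant end of the path, with C9-H8 at 2.07 Å (bond order 0.03), N8-H8 at 1.02 Å (0.88), C2-C9 at 2.20 Å (0.65).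

On the question of stages, along the path the bonds change in one stage. As for the sequence within it, along the path C2-C9 changes before N8-H8, and along the path C9-H8 lags behind C2-C9. The crossing marks can be set side by side: C2-C9 reaches half of its change at 48% of the stretch of the path in which the bonds change, while N8-H8 reaches half of its change at 74% of that stretch.

Next, the top of the climb. On the path, the transition state comes at 67% of that stretch, and judged by how far the bond changes have come, the transition state is early. The height comes out as a barrier of 66.6 kcal/mol in electronic energy above the minimum at the reactant end of the path at B3LYP-D3(BJ)/def2-SVP in the gas phase. A single-point energy on the same geometries yields a barrier of 77.7 kcal/mol in electronic energy above the minimum at the reactant end of the path at ωB97M-V/def2-TZVP//B3LYP-D3(BJ)/def2-SVP in the gas phase.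

What remains is the product end, where the thing to check is where H8 now stands between N8 and C9, and how wide the gap between C2 and C9 has become. In the computed path, at 98% of the stretch of the path in which the bonds change the electronic energy at B3LYP-D3(BJ)/def2-SVP in the gas phase is 35.2 kcal/mol above the minimum at the reactant end of the path, with C9-H8 at 1.09 Å (bond order 0.87), N8-H8 at 1.82 Å (0.06), C2-C9 at 2.76 Å (0.01).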